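One ketene, `C[CH:2]=[C:4]=O`, carries a methyl group and a hydrogen on C2, and C2 is double-bonded to the carbonyl carbon C4. The other ketene, `CC(C)(C)[CH:7]=[C:6]=O`, carries a tert-butyl group and a hydrogen on C7, and C7 is double-bonded to the carbonyl carbon C6. Both molecules have the same skeleton: a carbon with one hydrogen and one alkyl group, double-bonded to a carbon that is itself double-bonded to oxygen. The two partners differ only in that alkyl group. They combine as drawn: `C[CH:2]=[C:4]=O.CC(C)(C)[CH:7]=[C:6]=O>>CC(C)(C)[C@H:7]1[C:4](=O)[C@H:2](C)[C:6]1=O`. The step drawn here, read from left to right, is a [2+2] cycloaddition of two ketenes to a cyclobutane-1,3-dione. The drawn product contains a four-membered ring with two carbonyl groups at opposite corners, and the methyl and tert-butyl groups occupy the other two corners. Each new bond joins the substituted carbon of one ketene to the carbonyl carbon of the other. Two new bonds close the ring, C2-C6 and C4-C7. C2-C4 and C7-C6 each drop to a single bond.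

The forecaster reasoned that each ketene would offer its substituted carbon, C2 or C7, as the nucleophilic end and its carbonyl carbon as the electrophilic end. It reasoned that the electron flow would be strongly polarized, and that the two new bonds should form in sequence. The forecaster thought that the small methyl group would leave C2 the more accessible nucleophilic carbon. It judged that the tert-butyl group would hinder C7 in acting as a nucleophile toward C4. C6 was thought to be the more electrophilic of the two carbonyl carbons. C2-C6 should therefore form first, and C4-C7 should close later, in a second and distinct stage past the transition state. The transition state itself should sit near the middle of the path, with the leading bond partly formed and the other still long. The forecaster reasoned that the barrier would come from deforming two cumulated systems and from a zwitterionic region left unstabilized, and that the tert-butyl group would add to it.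

Two questions now stand open for the calculation: where the transition state lies, and how the two new bonds share the path. What follows is electronic energy at B3LYP-D3(BJ)/def2-SVP in the gas phase wherever nothing else is named, with each barrier counted from the complex of the two partners. By bond order is meant the Wiberg bond order in the IAO basis, by charge the IAO charge.

Where on the path does the energy reach its summit? The transition state comes at 32% of the stretch of the path in which the bonds change. As to the place of that summit, the blind forecast that the transition state would be central holds: judged by how far the bond changes have come, the transition state is central. Two things are worth reading there for each of the new bonds, C2-C6 and C4-C7: its length and its bond order. At 32% of the stretch of the path in which the bonds change the electronic energy at B3LYP-D3(BJ)/def2-SVP in the gas phase is 20.1 kcal/mol above the complex of the two partners, with C2-C6 at 1.71 Å (bond order 0.66), C4-C7 at 2.69 Å (0.14).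

How high is that summit? The climb comes out as a 20.1 kcal/mol barrier in electronic energy above the complex of the two partners at B3LYP-D3(BJ)/def2-SVP in the gas phase. Beside it stands a 22.3 kcal/mol barrier in electronic energy above the complex of the two partners at ωB97M-V/def2-TZVP//B3LYP-D3(BJ)/def2-SVP in the gas phase. Turning to the height, the blind forecast of 29.0 kcal/mol for the barrier in electronic energy above the complex of the two partners at B3LYP-D3(BJ)/def2-SVP in the gas phase came out 8.9 kcal/mol too high.

Do the two new bonds change together or one after the other? At the transition state, C4-C7 is less advanced than C2-C6. C2-C6 reaches half of its change at 24% of the stretch of the path in which the bonds change, and C4-C7 reaches half of its change at 56% of that stretch. For the sequence of the two bonds, the blind forecast that C2-C6 would change before C4-C7 along the path holds: along the path C4-C7 lags behind C2-C6. The forecast that the path would run in two stages does not hold: the path runs in one stage.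

The remaining place to inspect is the close of the stretch, where the same two bonds can be read once more. At 100% of the stretch of the path in which the bonds change the electronic energy at B3LYP-D3(BJ)/def2-SVP in the gas phase is 6.6 kcal/mol below the complex of the two partners, with C2-C6 at 1.53 Å (bond order 0.92), C4-C7 at 1.66 Å (0.86). At 100% of that stretch the path is not yet at its end: the energy there lies 19.4 kcal/mol above the minimum at the product end of the path. The calculation gives a -26.0 kcal/mol reaction energy in electronic energy between the minima at the two ends of the path at B3LYP-D3(BJ)/def2-SVP in the gas phase.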